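Take the reaction as drawn: `CS/[CH:3]=[CH:8]/[CH:7]=[CH2:9].FC[CH:5]=[O:2]>>CS[C@H:3]1[CH:8]=[CH:7][CH2:9][C@@H:5](CF)[O:2]1`. What sits on the reacting atoms? The aldehyde `[O:2]=[CH:5]CF` carries a fluoromethyl group on its carbonyl carbon C5, and the diene `[CH2:9]=[CH:7]/[CH:8]=[CH:3]/SC` carries a methylthio group on its terminus C3. Two bonds must form, C9-C5 and C3-O2, and the product ring has six atoms. Now make the one change: put hydrogen on C3 in place of the methylthio group, and you have `C=CC=C`, with the same aldehyde. Call these the methylthio member and the hydrogen member. The group you vary stands on an atom that gains a bond.

What would you expect from the structures alone? The forecaster reasoned that the diene would donate electrons to the aldehyde. It reasoned that the lone pairs on sulfur would push electron density onto C9 for its attack on C5. The forecaster concluded that the methylthio member would have the lower barrier. It guessed the size of the gap as well.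

For the energies, the level is ωB97M-V/def2-TZVP//B3LYP-D3(BJ)/def2-SVP in the gas phase, the energies are given in electronic energy and a barrier is counted from the separated molecules, unless something else is named. The blind forecast that the methylthio member would have the lower barrier holds: the barrier in electronic energy above the separated molecules at ωB97M-V/def2-TZVP//B3LYP-D3(BJ)/def2-SVP in the gas phase for the methylthio member, 16.8 kcal/mol, is lower than that for the hydrogen member, 22.3 kcal/mol. Concerning the size of the gap, the blind forecast of 3.0 kcal/mol for the gap by which the methylthio member would lie below the other, both barriers taken in electronic energy above the separated molecules at ωB97M-V/def2-TZVP//B3LYP-D3(BJ)/def2-SVP in the gas phase, came out 2.5 kcal/mol too small. Setting the two members side by side, the barrier in electronic energy above the separated molecules at ωB97M-V/def2-TZVP//B3LYP-D3(BJ)/def2-SVP in the gas phase of the methylthio member lies 5.5 kcal/mol below that of the hydrogen member.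

Now turn to the transition states, and first to the terms: by bond order is meant the Wiberg bond order in the IAO basis, by charge the IAO charge, at B3LYP-D3(BJ)/def2-SVP. Start at the atom you changed: in the calculation, C3-O2 at the transition state of the hydrogen member, 2.06 Å, is shorter than that bond at the transition state of the methylthio member, 2.27 Å. What about C9-C5, at the other end of the diene? The optimised structures give that C9-C5 at the transition state of the methylthio member, 1.91 Å, is shorter than that bond at the transition state of the hydrogen member, 2.03 Å. At the transition state of the methylthio member, C9-C5 is further along than C3-O2. Where does each transition state sit on its path? Here, the transition state of the methylthio member is early, and the transition state of the hydrogen member is central.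

Next, look at the oxygen, where you find that the charge on O2 at the transition state of the methylthio member, -0.52 e, is more negative than that at the transition state of the hydrogen member, -0.45 e. Among the carbons of the new bonds, the two members are about the same in the charge on C9, the charge on C3 and the charge on C5, all at the transition state. And where does the step end? For the products, the reaction energy in electronic energy between the separate, relaxed molecules of the two sides at ωB97M-V/def2-TZVP//B3LYP-D3(BJ)/def2-SVP in the gas phase for the hydrogen member, -29.8 kcal/mol, and that for the methylthio member, -30.2 kcal/mol, are about the same.

And the C3-O2 distance at the transition state, how does it go with the barrier?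

In this pair the lower barrier in electronic energy above the separated molecules at ωB97M-V/def2-TZVP//B3LYP-D3(BJ)/def2-SVP in the gas phase goes with the longer C3-O2 distance at the transition state.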